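The problem as it is set: the reaction is `O=[C:1]1CN[C@@H:7]1[CH3:9]>>O=[CH:1]CN[CH:7]=[CH2:9]`, a single step that turns the four-membered ring ketone `C[C@H]1NCC1=O` into the open chain `C=CNCC=O`. How high is the barrier, and what is the reaction energy? The convention is this: what follows is electronic energy with zero-point energy at ωB97X-D3/def2-TZVP in the gas phase wherever nothing else is named, with each barrier counted from the reactant as the data set optimised it. The energies at ωB97X-D3/def2-TZVP are those of the data set of Grambow, Pattanaik and Green; the set checked that the motion of the imaginary mode fits the bonds that change and reports no path followed down from the saddle point; bond orders, charges and any energy named at B3LYP-D3(BJ)/def2-SVP are ours, on the data set's geometries.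

The solution begins with the drawn structures. In the reactant, C1 is the carbonyl carbon of the ring and is bonded to C7, the ring carbon next to nitrogen. C7 carries the methyl carbon C9, and H9 is one of the hydrogens on C9. In the product, the former H9 stands on C1, which is now an aldehyde carbon, and the ring is open. Three bonds are therefore made or unmade: C1-H9 forms, C9-H9 breaks, and C7-C1 breaks. The bond C9-C7, drawn single in the reactant, rises to a double bond in the product. The reacting atoms C1, C7, C9 and H9 form a ring of four atoms at the saddle point.

What kind of barrier goes with such an arrangement? The forecaster reasoned that a hydrogen transfer within four centres is cramped and has poor overlap, so that the barrier should be high. It thought that two things would soften this. The opening of the small ring was expected to help the transition state as the ring bond stretched. The forecaster held that the carbonyl oxygen would make C1 ready to take up H9, and that the nitrogen next to C7 would support the developing double bond.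

For this step the calculation gives a barrier of 78.4 kcal/mol in electronic energy with zero-point energy at ωB97X-D3/def2-TZVP in the gas phase (above the reactant as the data set optimised it). On the height of the barrier: the blind forecast of 58.0 kcal/mol for the barrier in electronic energy with zero-point energy at ωB97X-D3/def2-TZVP in the gas phase (above the reactant as the data set optimised it) came out 20.4 kcal/mol too low. The product side comes out with a reaction energy of 2.4 kcal/mol in electronic energy with zero-point energy at ωB97X-D3/def2-TZVP in the gas phase (between the two sides as the data set optimised them). For the back reaction the calculation gives a 76.0 kcal/mol reverse barrier in electronic energy with zero-point energy at ωB97X-D3/def2-TZVP in the gas phase (above the product as the data set optimised it).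

The next question is where the atoms stand at the saddle point. The forecaster pictured the hydrogen roughly in the middle between its two carbons, with the new bond to C1 expected to be still stretched. It reasoned that the opening of the ring would favour an extensive loosening of the ring bond, so that this bond should be close to cleaved.

The calculated saddle point shows lengths of 1.26 Å for C1-H9 and 1.53 Å for C9-H9 and 1.74 Å for C7-C1 at the transition state. For reference, the calculation gives a C1-H9 distance of 1.11 Å in the product as the data set optimised it, and a C7-C1 distance of 1.53 Å in the reactant as the data set optimised it. On the new bond to hydrogen: the blind forecast of 1.48 Å for C1-H9 at the transition state came out 0.22 Å too long. On the ring bond: the forecast of 2.15 Å for C7-C1 came out 0.41 Å too long.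

How far has each bond come in terms of bond order? Here by bond order is meant the Wiberg bond order in the IAO basis, by charge the IAO charge, at B3LYP-D3(BJ)/def2-SVP on the data set's geometries. The calculation finds that C1-H9 has made 62% of its change in bond order at the transition state, that C9-H9 has made 70% of its change in bond order, and that C7-C1 has made 38% of its change in bond order. Comparing the ring bond with the two bonds to hydrogen: at the transition state, C1-H9 is further along than C7-C1, and at the transition state, C7-C1 is less advanced than C9-H9. The bond that becomes the double bond appears as C9-C7 with a bond order of 1.19 at the transition state. As to the position of the saddle point between the two sides, the transition state is central, and the calculation gives a synchronicity of 0.83 at the transition state. The vibrational analysis of the saddle point gives a single imaginary frequency of 1304i cm-1.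

Answer: a barrier of 78.4 kcal/mol in electronic energy with zero-point energy at ωB97X-D3/def2-TZVP in the gas phase (above the reactant as the data set optimised it); a reaction energy of 2.4 kcal/mol in electronic energy with zero-point energy at ωB97X-D3/def2-TZVP in the gas phase (between the two sides as the data set optimised them).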